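`CO[C:2]1=[C:4](O[Si](C)(C)C)[CH2:5][C:8](=O)[O:9][CH2:3]1>>CO[C:2]([C:4](O[Si](C)(C)C)=[CH2:5])=[CH2:3].O=[C:8]=[O:9]`

`CO[C:2]1=[C:4](C=O)[CH2:5][C:8](=O)[O:9][CH2:3]1>>CO[C:2]([C:4](C=O)=[CH2:5])=[CH2:3].O=[C:8]=[O:9]`

The two reactions shown share their class: either one, taken from left to right as drawn, is a retro-hetero-Diels-Alder loss of carbon dioxide from a 3,6-dihydro-2-pyranone to a diene.

The single change between the two structures is the group on C4: the trimethylsiloxy member carries a trimethylsiloxy group there, and the formyl member carries a formyl group. The left-hand side of each reaction is one molecule with a six-membered ring. Its ring runs from C2, which bears a methoxy group, through C4, the methylene carbon C5, the carbonyl carbon C8 and the ring oxygen O9 to the methylene carbon C3, which is bonded to C2; C2 and C4 are joined by a double bond. The right-hand side is two molecules: an open-chain diene, and carbon dioxide, which contains C8 and O9. In both reactions, C5-C8 and C3-O9 break. C4-C5 and C2-C3 rise to double bonds, and they give the diene its methylene ends, C5 and C3. O9-C8 rises to a double bond, and C2-C4 drops to a single bond. The changed group sits on an atom whose bonds change, C4, on both sides. In the ring, C4 stands between C2 and C5; in the diene, it is an inner carbon of the chain, bonded to the same two atoms.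

For both members the reaction energy is taken between the separate, relaxed molecules of the two sides, right-hand side less left-hand side; structures are not part of the comparison: reactants and products are those optimised at B3LYP-D3(BJ)/def2-SVP for both levels; what is compared throughout is the electronic reaction energy in the gas phase; lower means further towards the negative; at 1.0 kcal/mol or less apart, two reaction energies are too close to call.

At B3LYP-D3(BJ)/def2-SVP the reaction energy of the trimethylsiloxy member is -2.1 kcal/mol and that of the formyl member 0.4 kcal/mol, so that the trimethylsiloxy member lies 2.5 kcal/mol lower.

At ωB97M-V/def2-TZVP, -3.7 kcal/mol is computed as the reaction energy of the trimethylsiloxy member, -0.9 kcal/mol as that of the formyl member: the trimethylsiloxy member is lower in reaction energy by 2.8 kcal/mol.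

The difference, the formyl member's reaction energy less the trimethylsiloxy member's, is what a formal exchange would cost or give: the formyl member's reaction forwards together with the trimethylsiloxy member's backwards.

Between B3LYP-D3(BJ)/def2-SVP and ωB97M-V/def2-TZVP the shifts in reaction energy are -1.6 kcal/mol for the trimethylsiloxy member, -1.3 kcal/mol for the formyl member: the difference goes from +2.5 kcal/mol to +2.8 kcal/mol, a change of 0.3 kcal/mol.

For 387 pairs from 306 reactions of the class, a reaction energy shifts by 1.3 kcal/mol in the median, a difference by 0.4 kcal/mol (sizes only); eight in ten differences change by 1.2 kcal/mol at most; 285 pairs can be ranked at B3LYP-D3(BJ)/def2-SVP, and at ωB97M-V/def2-TZVP the ranking is unchanged in 254, reversed in none and lost, as too close, in 31; this pair was itself counted.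

If a further pair from the class is to be judged, carry the difference at B3LYP-D3(BJ)/def2-SVP over unchanged; eight times out of ten the difference at ωB97M-V/def2-TZVP lies within 1.2 kcal/mol of that; of the 285 ranked pairs the ranking survives in 254; one reaction energy alone shifts by 1.3 kcal/mol in the median, at least double the 0.4 kcal/mol of a difference; the 1.2 kcal/mol reflects how the differences scatter, not how accurate either level is.

Carried over unchanged, this pair's difference would be off by 0.3 kcal/mol, within the 1.2 kcal/mol allowed; and the trimethylsiloxy member keeps the lower reaction energy from B3LYP-D3(BJ)/def2-SVP to ωB97M-V/def2-TZVP.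

How often such an estimate holds was counted on some computed cases of the class; for further cases it may hold less often.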